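`[cH:10]1[cH:7][n:1][n:5][cH:3][n:8]1.CC/[CH:4]=[CH:11]/[N+](=O)[O-]>>CC[C@@H:4]1[C@H:7]2[CH:10]=[N:8][C@H:3]([N:5]=[N:1]2)[C@H:11]1[N+](=O)[O-]`

`[cH:10]1[cH:7][n:1][n:5][cH:3][n:8]1.CC(C)(C)/[CH:4]=[CH:11]/[N+](=O)[O-]>>CC(C)(C)[C@H:4]1[C@@H:7]2[CH:10]=[N:8][C@@H:3]([N:5]=[N:1]2)[C@@H:11]1[N+](=O)[O-]`

One class holds both reactions shown: taken from left to right as drawn, either one is a Diels-Alder reaction of an azine with an alkene or allene.

The two reactions differ at one position: the group on C4 is ethyl in the ethyl member and tert-butyl in the tert-butyl member. On the left-hand side of each reaction stand two molecules. One is the same azine in both members, a six-membered ring that runs C10, C7, N1, N5, C3, N8. The other is an alkene with a double bond C4-C11, a nitro group on C11 and the varied group on C4. On the right-hand side of each stands one molecule, a bicycle with C7 and C3 as bridgeheads, joined by three bridges: C10-N8, N1-N5 and C4-C11. In both members the right-hand side has two bonds that the left-hand side has not, C7-C4 and C3-C11, and no link between two atoms on the left is gone on the right. C4-C11 is a single bond on the right. Of the six ring bonds of the azine, N1-N5 and C10-N8 are double bonds on the right, while C7-N1, N5-C3, C10-C7 and C3-N8 are single bonds there. The ethyl or tert-butyl group is bonded to C4 on both sides, and it therefore sits on an atom whose bonds change: an alkene carbon on the left, and on the right a ring carbon joined to C7 and C11.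

For both members the reaction energy is taken between the separate, relaxed molecules of the two sides, right-hand side less left-hand side; the reaction energies compared are electronic ones, for the gas phase; lower means more negative or less positive, and a lower member is named only where the two differ by more than 1.0 kcal/mol; the structures of reactants and products were optimised once, at B3LYP-D3(BJ)/def2-SVP, and both levels use them.

At M06-2X/def2-TZVP the ethyl member shows a reaction energy of -13.6 kcal/mol, the tert-butyl member one of -12.5 kcal/mol, so that the ethyl member lies 1.1 kcal/mol lower.

The reaction energies at ωB97M-V/def2-TZVP are -17.0 kcal/mol (the ethyl member) and -16.2 kcal/mol (the tert-butyl member); the two differ by 0.8 kcal/mol: too close to call.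

The difference, the tert-butyl member's reaction energy less the ethyl member's, is itself a reaction energy: that of a formal exchange, the tert-butyl member's reaction run forwards and the ethyl member's run backwards.

The ethyl member's reaction energy shifts by -3.4 kcal/mol between M06-2X/def2-TZVP and ωB97M-V/def2-TZVP; the tert-butyl member's shifts by -3.7 kcal/mol; the difference between the two changes by 0.3 kcal/mol, from +1.1 kcal/mol to +0.8 kcal/mol.

The count for this class covers 319 pairs built from 277 reactions: one reaction energy shifts by 2.9 kcal/mol and a pair's difference by 0.3 kcal/mol (median sizes); in eight pairs out of ten the difference changes by 0.7 kcal/mol at most; 234 pairs can be ranked at M06-2X/def2-TZVP, and at ωB97M-V/def2-TZVP the ranking is unchanged in 206, reversed in none and lost, as too close, in 28; the pairs counted for the class include this pair.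

In the case of one more pair from this class, the difference at M06-2X/def2-TZVP serves as the estimate at ωB97M-V/def2-TZVP, to within 0.7 kcal/mol eight times out of ten; the ranking is kept in 206 of 234 ranked pairs; a difference changes by 0.3 kcal/mol in the median, a reaction energy on its own shifts by 2.9 kcal/mol: at least twice as much; the counts compare one setting with the other and give no verdict on either level.

This pair: a change of 0.3 kcal/mol in the difference, within the 0.7 kcal/mol that covers eight pairs in ten; the ranking that can be given at M06-2X/def2-TZVP, with the ethyl member lower, is too close to call at ωB97M-V/def2-TZVP.

How often such an estimate holds was counted on some computed cases of the class; for further cases it may hold less often.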